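The starting material `[H]/[N:3]=[C:5](/C)[O:4][CH:7]1C[CH2:2]1` is an imidate ester of cyclopropanol. C5 carries a methyl group, the imine nitrogen N3 with its own hydrogen, and the oxygen O4. O4 in turn is bonded to the ring carbon C7, and the neighbouring ring carbon C2 bears H2. The products are `C[C:5]([NH2:3])=[O:4]` and `C1[CH:2]=[CH:7]1`, and comparing them with the reactant tells which bonds must change. N3-H2 forms, while C2-H2 breaks and O4-C7 breaks. Within the three-membered ring, C7-C2 rises to a double bond. In the departing fragment, C5-O4 rises to a double bond and C5-N3 drops to a single bond. The atoms H2, C2, C7, O4, C5 and N3 are all involved, and at the saddle point they form a ring of six atoms.

The saddle point and the minima on both sides of it were optimised at B3LYP-D3(BJ)/def2-SVP in the gas phase; the two other levels considered are single points on those geometries. Three questions are then open. How high is the barrier of this elimination at the geometry's own level? What do the other two levels give for the same step? By how much does the number move from one level to the next?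

For the conventions of what follows, the level is B3LYP-D3(BJ)/def2-SVP in the gas phase and the energies are given in electronic energy, unless something else is named; a barrier is counted from the minimum at the reactant end of the path. For the climb from the imidate to the six-membered saddle point, the calculation gives a barrier in electronic energy above the minimum at the reactant end of the path at B3LYP-D3(BJ)/def2-SVP in the gas phase that comes to 61.5 kcal/mol. The first of the single-point levels yields a barrier in electronic energy above the minimum at the reactant end of the path at M06-2X/def2-TZVP//B3LYP-D3(BJ)/def2-SVP in the gas phase that comes to 67.0 kcal/mol. The second yields a barrier in electronic energy above the minimum at the reactant end of the path at ωB97M-V/def2-TZVP//B3LYP-D3(BJ)/def2-SVP in the gas phase that comes to 66.2 kcal/mol.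

The reaction energies come next, in the same order of levels. For the passage to amide and cyclopropene the calculation gives a reaction energy in electronic energy between the minima at the two ends of the path at B3LYP-D3(BJ)/def2-SVP in the gas phase that comes to 23.4 kcal/mol. It is followed by a reaction energy in electronic energy between the minima at the two ends of the path at M06-2X/def2-TZVP//B3LYP-D3(BJ)/def2-SVP in the gas phase that comes to 23.6 kcal/mol. The third value is a reaction energy in electronic energy between the minima at the two ends of the path at ωB97M-V/def2-TZVP//B3LYP-D3(BJ)/def2-SVP in the gas phase that comes to 23.7 kcal/mol.

What remains is the displacement of the barrier against the level at which the geometries were optimised. According to the calculation, in electronic energy in the gas phase, the change from B3LYP-D3(BJ)/def2-SVP to M06-2X/def2-TZVP//B3LYP-D3(BJ)/def2-SVP raises the barrier, counted from the minimum at the reactant end of the path, by 5.5 kcal/mol. For the other single-point level, in electronic energy in the gas phase, the change from B3LYP-D3(BJ)/def2-SVP to ωB97M-V/def2-TZVP//B3LYP-D3(BJ)/def2-SVP raises the barrier, counted from the minimum at the reactant end of the path, by 4.7 kcal/mol.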